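`CO[C:3]1=[CH:11][C@@H:6]2[C:2](=O)[O:1][C@H:10]1[CH:5]=[C:7]2C(F)(F)F`

You have two bonds to watch in this step, C6-C2 and C10-O1, and here is the reaction as drawn: `CO[C:3]1=[CH:11][C@@H:6]2[C:2](=O)[O:1][C@H:10]1[CH:5]=[C:7]2C(F)(F)F>>O=[C:2]=[O:1].CO[c:3]1[cH:10][cH:5][c:7](C(F)(F)F)[cH:6][cH:11]1`. As drawn, from left to right, this step is a retro-Diels-Alder loss of carbon dioxide from the bicyclic adduct of a 2-pyrone and an alkyne. What do you have on the left? One molecule, a bicycle whose two bridgehead carbons, C6 and C10, are linked by three bridges: C2 and O1 in an ester group, C11 and C3 in one carbon-carbon double bond, C7 and C5 in another. Each bridgehead carries one hydrogen, and C2 carries a carbonyl oxygen. Which bonds are gone on the right? C6-C2 breaks at one bridgehead and C10-O1 breaks at the other. And what is new? No bond joins two atoms that were apart in the reactant. O1-C2 rises to a double bond, and C2 with its two oxygens stands as carbon dioxide, the first product. Where do the other atoms end up? The six carbons C3, C10, C5, C7, C6 and C11 make up a benzene ring, the second product. C6-C7, C6-C11, C5-C10 and C10-C3, each drawn single on the left, gain double-bond character. C7-C5 and C11-C3, drawn double on the left, stand as ring bonds on the right. And the substituents? A methoxy group sits on C3, next to C10, and a trifluoromethyl group sits on C7, next to C6; in the benzene ring the two stand para to each other. The class is one in which one molecule becomes two; the geometries, the harmonic frequencies and the energies all come from one level, B3LYP-D3(BJ)/def2-SVP in the gas phase; a reaction energy here is the product side's energy less the reactant side's, taken between the separate, relaxed molecules of the two sides. This step's reaction energy: -47.5 kcal/mol in electronic energy, -49.9 kcal/mol with zero-point energy; the correction is -2.4 kcal/mol. The correction is a change in zero-point energy, the energy that every vibration keeps even at absolute zero: where one molecule splits, some of its vibrations turn into translation and rotation of the two parts, which takes from the product side's zero-point energy. For the 8,144 computed steps of whatever class in which one molecule becomes two, the largest with 24 non-hydrogen atoms, the corrections centre on a median of -3.8 kcal/mol, with four in five between -5.0 kcal/mol and -2.4 kcal/mol; for any such step of a class not counted here: take 3.8 kcal/mol off its electronic reaction energy; margin 1.4 kcal/mol. For the 367 steps counted in this class alone the correction has a median of -2.1 kcal/mol and spans -2.4 kcal/mol to -1.6 kcal/mol in four cases of five; this step's own correction lies at the lower end of that range. To estimate the reaction energy with zero-point energy of a further step of this class, take 2.1 kcal/mol off its electronic reaction energy and allow 0.5 kcal/mol, as far as that range reaches from the median; what the margin covers is the correction's spread, not the error of a reaction energy. On this step, by the count of molecules alone, -47.5 kcal/mol less 3.8 kcal/mol gives -51.3 kcal/mol, 1.4 kcal/mol from the computed -49.9 kcal/mol: inside the count's margin of 1.4 kcal/mol. The class's rule yields -47.5 kcal/mol less 2.1 kcal/mol, that is -49.6 kcal/mol, and leaves 0.3 kcal/mol to the computed -49.9 kcal/mol: inside the class's margin of 0.5 kcal/mol; of the two the class's rule lands nearer.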